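Which bonds have to be made and broken here, and at which labelled atoms? Read them off the reaction as drawn: `O=[c:2]1[o:1][c:8](-c2ccccc2)[n:9][n:4]1C(F)(F)F>>O=[C:2]=[O:1].FC(F)(F)[N-:4][N+:9]#[C:8]c1ccccc1`. As drawn, from left to right, this step is a loss of carbon dioxide from a 1,3,4-oxadiazol-2(3H)-one to a nitrile imine. Two bonds break, C8-O1 and N4-C2, and the list of new bonds is empty. What are you looking at on the left? A single molecule, built on a five-membered ring of C2, O1, C8, N9 and N4. C2 bears a carbonyl oxygen outside the ring, C8 bears a phenyl group, and N4 bears a trifluoromethyl group. None of the five ring atoms carries a hydrogen. What do the two breaks leave you with on the right? Two molecules. The first holds C2, O1 and the carbonyl oxygen: this is carbon dioxide, where C2 has a double bond to each oxygen, and C2-O1 is one of the two. The second is an open chain of three atoms, N4, N9 and C8, with the trifluoromethyl group at the N4 end and the phenyl group at the C8 end. Where do the formal charges stand? The reactant is drawn with none, while the nitrile imine has a negative charge on N4 and a positive charge on N9. C8-N9 is drawn there as a triple bond. Barriers are told in electronic energy, at B3LYP-D3(BJ)/def2-SVP; nothing was optimised in a solvent model: the gas-phase geometries are kept, and the energy in such a model is computed on them as they are; as its zero a barrier has the reactant at its lowest located minimum. This step's barrier is 49.6 kcal/mol in the gas phase and 47.9 kcal/mol in a conductor-like polarizable continuum model of toluene, a shift of -1.7 kcal/mol with the change of medium. Across the 111 steps counted in this class, this change of medium moves the barrier by -2.1 kcal/mol in the median; -2.8 kcal/mol to -1.4 kcal/mol covers eight of ten steps; this step is one of the counted; it lies within that span. Where a further step of this class comes in, its barrier in the gas phase less 2.1 kcal/mol stands for the one in the conductor-like model of toluene; the margin on that is 0.7 kcal/mol, the span's greatest distance from the median; what the margin covers is the shift's spread among the counted steps, not a model's error. Carried out on this step, the rule gives 49.6 kcal/mol less 2.1 kcal/mol, that is 47.5 kcal/mol, while the conductor-like model of toluene gives 47.9 kcal/mol, and that leaves 0.4 kcal/mol, inside the margin; without the 2.1 kcal/mol of the rule the gap is 1.7 kcal/mol.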